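Good, class, start with me at the reactant end of the path, where the two molecules stand exactly as drawn, each with all its bonds in place. Here is the reaction, with labels on the reacting atoms: `CC(C)/[CH:8]=[S+:7]/[O-:5].C1CC1[CH:4]=[CH2:9]>>CC(C)[C@@H:8]1[S:7][O:5][CH2:9][C@@H:4]1C1CC1`. As drawn, from left to right, this step is a 1,3-dipolar cycloaddition of a sulfine (a thiocarbonyl oxide) to an alkene.

Read the left-hand side atom by atom. In the sulfine C8 carries an isopropyl group and one hydrogen, and a double bond joins it to S7. S7 in turn carries O5, and the drawing puts a formal positive charge on S7 and a formal negative charge on O5. In the alkene you see a double bond between C4 and C9: C4 carries the cyclopropyl group and one hydrogen, and C9 is a bare methylene end. Now read the right-hand side. You find a five-membered ring of one sulfur, one oxygen and three carbons.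

Two bonds form to make that ring: C8 joins C4, and O5 joins C9. C8-S7 drops to a single bond, and C4-C9 drops to a single bond as well. The isopropyl and cyclopropyl groups end up on neighbouring ring carbons, and S7 stands between C8 and O5 in the ring. The transition state in this calculation is the endo one, and its reacting atoms form a ring of five atoms.

Keep two matters open as we walk the path: the place of the transition state, and the order in which the two new bonds change. We need two conventions for the numbers to come. Barriers are counted from the complex of the two partners; unless something else is named they are given in electronic energy, in the gas phase, at B3LYP-D3(BJ)/def2-SVP. By bond order is meant the Wiberg bond order in the IAO basis.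

Where does the transition state lie? The transition state comes at 49% of the stretch of the path in which the bonds change. How far have the bond changes come there? Judged by how far the bond changes have come at the transition state, 37% on average (under 40% early, over 60% late), the transition state is early; the per cent of the stretch says where it lies on the way, which is another measure.

Now put your eye on the atom pairs C8 and C4, O5 and C9. 50% into the stretch of the path in which the bonds change, the electronic energy at B3LYP-D3(BJ)/def2-SVP in the gas phase stands at 19.3 kcal/mol above the complex of the two partners; C8-C4 is 2.22 Å long (bond order 0.40), O5-C9 is 2.10 Å long (0.37).

How high is the climb? The calculation gives a barrier of 19.3 kcal/mol in electronic energy above the complex of the two partners at B3LYP-D3(BJ)/def2-SVP in the gas phase. Right beside it stands a barrier of 27.0 kcal/mol in electronic energy above the complex of the two partners at ωB97M-V/def2-TZVP//B3LYP-D3(BJ)/def2-SVP in the gas phase.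

Do C8-C4 and O5-C9 change together or one after the other? Along the path C8-C4 and O5-C9 change together. Look at each bond in turn: C8-C4 is half changed at 56% of the stretch of the path in which the bonds change, and O5-C9 is half changed at 58% of that stretch. The path runs in one stage.

Stay with C8-C4 and O5-C9 and move on along the path. 98% into the stretch of the path in which the bonds change, the electronic energy at B3LYP-D3(BJ)/def2-SVP in the gas phase stands at 19.1 kcal/mol below the complex of the two partners; C8-C4 is 1.71 Å long (bond order 0.93), O5-C9 is 1.55 Å long (0.91). At 98% of that stretch the path is not yet at its end: the energy there lies 11.8 kcal/mol above the minimum at the product end of the path. The step has a reaction energy in electronic energy between the minima at the two ends of the path at B3LYP-D3(BJ)/def2-SVP in the gas phase that comes to -30.9 kcal/mol. Oxidised sulfur needs a larger basis than def2-SVP. This step's reaction energy is better taken from ωB97M-V/def2-TZVP, which on the same geometries gives -25.9 kcal/mol.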